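Problem. Take the step `[H]/[N:2]=[C:8](/C)C(=C)C[C:6](=O)[CH3:7]>>C=C1C[C:6](=O)[NH:2][C:8]1(C)[CH3:7]`, in which an open-chain imine ketone becomes a five-membered lactam. How high is the barrier, and which of the two bonds at the moving methyl carbon, C7-C6 or C7-C8, is further along at the transition state? On the convention for the answer: energies are given in electronic energy at B3LYP-D3/TZVP in the gas phase, unless something else is named, and a barrier is counted from the reactant as the data set optimised it on its own. Bond orders and charges are ours, at B3LYP-D3(BJ)/def2-SVP on the geometries of the RGD1 data set; the energies are that set's own, at B3LYP-D3/TZVP; the set assigned the saddle point to this reaction with a trained classifier, and it reports no path followed from it at a DFT level. The data set lists this step in the opposite direction: the side told here as the reactant is the one that it lists as the product, and the barrier told here is counted from the data set's own energies of the saddle point and of that side.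

Solution. Read the structures before anything else. The reactant `[H]/[N:2]=[C:8](/C)C(=C)C[C:6](=O)[CH3:7]` has an imine, N2 doubly bonded to C8, at one side of the chain. At the other side sits a methyl ketone, with carbonyl carbon C6 carrying the methyl carbon C7. In between are the carbon with the exocyclic methylene group and one methylene link. The product `C=C1C[C:6](=O)[NH:2][C:8]1(C)[CH3:7]` is a ring of five atoms. In it N2 is bonded to C6, which makes an amide, and C8 carries two methyl groups, one of them C7.

That fixes the bookkeeping. C6-N2 forms and closes the ring. C7-C6 breaks. C7-C8 forms. C8-N2 drops to a single bond. The four reacting atoms N2, C6, C7 and C8 make a ring of four atoms at the transition state, so the methyl group changes hands between two carbons that both sit on the same nitrogen.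

What would one expect without a computer? The forecaster reasoned that nitrogen has to add to the carbonyl carbon while a saturated alkyl group is handed over inside a small ring of partial bonds. It reasoned that such a methyl would take on a carbanion-like character with long partial bonds on both sides. The forecaster judged that the imine carbon should receive the methyl poorly. The barrier was therefore expected to be above that of a plain ring closure or a plain neighbouring shift. For the geometry, the forecaster argued that nitrogen addition should accompany or precede the departure of the methyl, so that the nitrogen-carbon bond should be substantially made. The breaking bond to the methyl was expected to be clearly stretched.

Now the height. The calculation gives a 68.5 kcal/mol barrier in electronic energy at B3LYP-D3/TZVP in the gas phase (above the reactant as the data set optimised it on its own). On the barrier: the blind forecast of 68.0 kcal/mol for the barrier in electronic energy at B3LYP-D3/TZVP in the gas phase (above the reactant as the data set optimised it on its own) was 0.5 kcal/mol too low, which counts as a hit. For the balance of the two sides the calculation gives a -21.5 kcal/mol reaction energy in electronic energy at B3LYP-D3/TZVP in the gas phase (between the molecules of the two sides, each as the data set optimised it on its own). The way back then comes out as a 90.0 kcal/mol reverse barrier in electronic energy at B3LYP-D3/TZVP in the gas phase (above the product as the data set optimised it on its own).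

Next the geometry of the four-atom ring. The calculated saddle point shows C7-C6 at 2.19 Å and C7-C8 at 2.56 Å and C6-N2 at 1.58 Å at the transition state. On the breaking bond: the forecast of 2.05 Å for C7-C6 was 0.14 Å too short, which counts as a hit. On the ring-closing bond: the forecast of 1.60 Å for C6-N2 was 0.02 Å too long, which counts as a hit.

Lengths of different kinds of bond are awkward to set side by side, so I switch to bond orders. A note to self on definitions: the charges are IAO charges and the bond orders are of Wiberg's kind, in the IAO basis, at B3LYP-D3(BJ)/def2-SVP on the data set's geometries. On how far each bond at the methyl carbon has come: C7-C6 has made 63% of its change in bond order at the transition state, and C7-C8 has made 16% of its change in bond order. For the ring closure, C6-N2 has made 63% of its change in bond order. The imine bond in the calculation has a C8-N2 bond order of 1.38. The methyl carbon itself carries -0.64 e on C7 in the calculation, next to 0.43 e on C6. Averaged over the set, the three forming and breaking bonds have made 48% of their change in bond order on average, and the saddle point is central. That leaves the question about the methyl carbon's two bonds: C7-C6 is further along than C7-C8 at the transition state.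

Answer: a barrier of 68.5 kcal/mol in electronic energy at B3LYP-D3/TZVP in the gas phase (above the reactant as the data set optimised it on its own); C7-C6 further along than C7-C8 at the transition state.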